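The forecaster thought of the formyl group on the quaternary ring carbon before anything else. The step as drawn is `C[C@:2]1([CH:5]=O)[CH:3]=[CH:7][CH:4]=[C:9]1Oc1ccccc1>>C[C:2]1=[C:9](Oc2ccccc2)[CH:4]=[CH:7][C@@H:3]1[CH:5]=O`. The step drawn here, read from left to right, is a [1,5]-sigmatropic shift of an acyl group around a cyclopentadiene ring.

Read the left side atom by atom. The ring has five carbons: C2, C3, C7, C4 and C9. C2 carries a methyl group and the formyl group, whose carbonyl carbon is C5. C9 carries the phenoxy group. The double bonds of the ring lie between C3 and C7 and between C4 and C9. On the right side C5 is bonded to C3, and the double bonds lie between C2 and C9 and between C7 and C4. So C5-C2 breaks, C5-C3 forms, C2-C9 and C7-C4 rise to double bonds, and C3-C7 and C4-C9 drop to single bonds, all in the same step.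

The forecaster reasoned that formyl should be among the best groups for such a move. It argued that the empty π orbital of the carbonyl carbon would take up electron density from the diene while the old bond was breaking. A methyl group or a hydrogen could offer no such help, in the forecaster's view. The forecaster expected a barrier well below that of an alkyl shift. It thought the phenoxy group on C9 should help slightly.

The forecaster assumed that shifts of this type should be nearly symmetric. It pictured the migrating carbon over the bond between the old and the new ring carbon, with both partial bonds long. The forecaster expected those two bonds to be of similar length, with C5-C3 the longer of the two. It concluded that the transition state would be central.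

Now the calculation, and the nature of the path comes first. The path has a single stage. The saddle point carries a single imaginary frequency of 483i cm-1.

How high is the climb? The level is ωB97M-V/def2-TZVP//B3LYP-D3(BJ)/def2-SVP in the gas phase and the energies are given in free energy (harmonic, 1 atm), unless something else is named; a barrier is counted from the minimum at the reactant end of the path. The climb comes out as a barrier of 16.3 kcal/mol in free energy (harmonic, 1 atm) above the minimum at the reactant end of the path at ωB97M-V/def2-TZVP//B3LYP-D3(BJ)/def2-SVP in the gas phase. The blind forecast of 17.0 kcal/mol for the barrier in free energy (harmonic, 1 atm) above the minimum at the reactant end of the path at ωB97M-V/def2-TZVP//B3LYP-D3(BJ)/def2-SVP in the gas phase was 0.7 kcal/mol too high, which counts as a hit. For the balance of the whole step, the computed figure is a -1.5 kcal/mol reaction energy in free energy (harmonic, 1 atm) between the minima at the two ends of the path at ωB97M-V/def2-TZVP//B3LYP-D3(BJ)/def2-SVP in the gas phase.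

Next, the two bonds at the carbonyl carbon. The path starts with C5-C2 at 1.54 Å at the reactant end of the path and closes with C5-C3 at 1.53 Å at the product end of the path. Between those ends the optimised structure has C5-C3 at 1.82 Å at the transition state. The forecast of 2.20 Å for C5-C3 was 0.38 Å too long. On the other side of the migrating carbon stands C5-C2 at 1.82 Å. The forecast of 2.05 Å for C5-C2 was 0.23 Å too long.

How far have these bonds come? By bond order is meant the Wiberg bond order in the IAO basis, by charge the IAO charge, at B3LYP-D3(BJ)/def2-SVP. The forming bond shows a C5-C3 bond order of 0.48 at the transition state, and the breaking bond a C5-C2 bond order of 0.48. C5-C3 stands at 50% of its change in bond order, and C5-C2 stands at 49% of its change in bond order. Around the ring stand a C2-C9 bond order of 1.22 and a C7-C4 bond order of 1.43. Beside them stand a C3-C7 bond order of 1.31 and a C4-C9 bond order of 1.37. Along the path C5-C3 and C5-C2 change together. In the motion across the saddle point, C5-C3 makes up 52% of the stretching of the two forming and breaking bonds in the imaginary mode, and C5-C2 makes up 48% of the stretching of the two forming and breaking bonds in the imaginary mode. The step runs with a synchronicity of 0.99 at the transition state. The blind forecast that the transition state would be central holds: this is a central transition state.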